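In `CCOC(=O)c1ccc(-[c:1]2[n:7][s:5][c:3](=O)[o:8]2)cc1>>CCOC(=O)c1ccc([C:1]#[N+:7][S-:5])cc1.O=[C:3]=[O:8]`, the one substituent on the reacting ring sits at C1: a benzene ring that carries an ethyl ester group para to C1. As drawn, from left to right, this step is a loss of carbon dioxide from a 1,3,4-oxathiazol-2-one to a nitrile sulfide.

The reactant, `CCOC(=O)c1ccc(-[c:1]2[n:7][s:5][c:3](=O)[o:8]2)cc1`, is a single molecule built around a five-membered heterocycle, whose ring atoms run C1, N7, S5, C3, O8 and back to C1. C1 is bonded to N7, to O8 and to a carbon of the benzene ring. N7 has two ring neighbours, C1 and S5, and bears no substituent. S5 has N7 and C3 as its ring neighbours and likewise bears no substituent. C3 stands between S5 and O8 and carries an exocyclic carbonyl oxygen, which is unlabelled and remains on C3. O8 links C3 to C1. The benzene ring separates the ester group from C1, and no bond of the ester group changes.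

Two ring bonds break in this step: C1-O8 and S5-C3. Their loss opens the ring and divides it into two fragments, and no bond forms between atoms that were apart in the reactant. One fragment is carbon dioxide, `O=[C:3]=[O:8]`, made up of C3, O8 and the carbonyl oxygen, with C3 now doubly bonded to each oxygen. The other is `CCOC(=O)c1ccc([C:1]#[N+:7][S-:5])cc1`, where a triple bond joins C1 and N7. C1 bears the benzene ring, N7 carries a formal positive charge, and S5 is now a terminal atom with a formal negative charge.

Both barriers are electronic energies in the gas phase, counted from the reactant at its lowest located minimum, on geometries from B3LYP-D3(BJ)/def2-SVP. At M06-2X/def2-TZVP this step's barrier is 41.1 kcal/mol, at ωB97M-V/def2-TZVP 42.2 kcal/mol: a move by +1.1 kcal/mol. Its class, 170 steps computed alike, has a median of +1.1 kcal/mol for that change, with eight of ten from +0.7 kcal/mol to +1.2 kcal/mol: this step lies inside that span. For a next step of this class computed alike: add the class's median to the barrier at M06-2X/def2-TZVP and allow for 0.4 kcal/mol: in eight of ten or more of these steps the sum lay that near the barrier at ωB97M-V/def2-TZVP. For this step the sum is 42.2 kcal/mol and the barrier at ωB97M-V/def2-TZVP 42.2 kcal/mol: 0.0 kcal/mol apart, within the allowance; with nothing added the two barriers lie 1.1 kcal/mol apart; this step is one of the 170 steps counted.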